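`[Ru:4]<-1(<-[CH2:6]=[CH:1]1[C@@]1(C)CC[C@H](C2COC(C)(C)[C@@H](CC=2)O)C[C@@H]1C(C)=C)([Cl:5])(=[CH:2]C)([Cl:3])<-[C]1N(c2c(C)cccc2C)C=CN1c1c(cccc1C)C`

Next to the metal we have C2, a carbene carbon that carries a methyl group and is doubly bonded to Ru4, and the alkene C1-C6, held side-on, with C1 attached to a quaternary ring carbon. On the board the step reads `[Ru:4]<-1(<-[CH2:6]=[CH:1]1[C@@]1(C)CC[C@H](C2COC(C)(C)[C@@H](CC=2)O)C[C@@H]1C(C)=C)([Cl:5])(=[CH:2]C)([Cl:3])<-[C]1N(c2c(C)cccc2C)C=CN1c1c(cccc1C)C>>[Ru:4]1([C@H:2]([CH2:6][C@@H:1]1[C@@]1(C)CC[C@H](C2=CC[C@@H](O)C(C)(C)OC2)C[C@@H]1C(=C)C)C)([Cl:5])([Cl:3])<-[C]1N(c2c(cccc2C)C)C=CN1c1c(cccc1C)C`. What happens here is the closure of a four-membered ring from a ruthenium carbene and a bound alkene. In the starting complex Ru4 bears a dixylyl imidazolylidene carbene and two chloride ligands. A neural network potential named OrbMol v2 supplied both energies and geometries; OrbMol v2 approximates ωB97M-V/def2-TZVPD, and a small network trained at that level on like steps corrected geometries and energies alike. As drawn, C2-C6 forms; the side-on hold of the alkene gives way to a bond from C1 to Ru4. Let us trace the rest of the drawing. The quaternary carbon on C1 bears a methyl group and belongs to a carbocycle that also carries an isopropenyl group and an oxygen-containing ring with a hydroxyl group and a dimethyl carbon. In the final form, Ru4, C2, C6 and C1 make up the new ring, with the methyl group on C2 and the carbocycle on C1. The complex was taken as a singlet throughout. Only this step of the cycle was computed. With the atoms labelled, we turn to the forecast.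

The forecaster was given the drawing, the kind of step, the method and a note on the starting form, but no number. The forecaster took the ruthenium centre as neutral and the imidazolylidene as a strong donor that stabilised the ring, which made closure look intrinsically easy. The alkene was already held side-on, with the electrophilic carbon C2 near the unhindered methylene C6, and closures of this family tended to carry little barrier. Against this it weighed the methyl group on C2 and the very bulky quaternary ring carbon on C1, which pressed on the xylyl groups and chlorides as the ring tightened. That crowding, it reasoned, added to the climb and consumed most of the gain from the new carbon-carbon bond, leaving the step only just downhill. With so little driving force and so low a barrier, it placed the saddle point early to central, with a long forming bond.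

Now we turn to the energy column on the board. The zero is the first minimum, in gas-phase electronic energy. We find a climb of 2.4 kcal/mol to the saddle point. The barrier is that of one initial conformer. How does that climb compare with the forecast? The guess of 7.0 kcal/mol for the barrier came out 4.6 kcal/mol too high. Where does the step end up? Counted from the start, the final form is 2.0 kcal/mol lower. And the forecast for that end point? The guess for end minus start, -1.5 kcal/mol, proved 0.5 kcal/mol too high. The profile also holds a barrier of 4.4 kcal/mol for the way back. Now we weigh the margins on these energies. One barrier of the step, forward or back, is near the error of the method. The electronic energies hold no zero-point energy.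

Now we look at the bonds. How far along is the forming bond? C2-C6 is 2.11 Å at the top of the barrier and 1.61 Å in the final form. And the forecast for that distance? For C2-C6 in the transition state the guess stood at 2.15 Å, 0.04 Å too long. What does the metal do with C1 and C6? Ru4-C1 moves from 2.18 Å at the top of the barrier to 1.98 Å in the final form. At the top of the barrier Ru4-C6 is 2.29 Å, in the final form 2.20 Å. At the end C6 touches Ru4, although the drawing gives no bond. Next we follow the carbon pair of the alkene. C1-C6 runs from 1.36 Å through 1.40 Å at the top of the barrier to 1.56 Å. And the carbene bond? In the starting form Ru4-C2 is 1.82 Å, at the top of the barrier 1.85 Å, in the final form 1.94 Å. The angles at Ru4 finish the board. The angle C2-Ru4-C1 goes from 104° in the starting form to 96° at the top of the barrier and to 89° in the final form. In the starting form the angle Cl3-Ru4-Cl5 is 176°, at the top of the barrier 176°, in the final form 178°.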